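The reaction as drawn: `C1N(CCCNCC1)c1c[n:2]cc(c1)OCCCC.[Br:8][CH2:6]C=C>>O(CCCC)c1c[n+:2](cc(N2CCCNCCC2)c1)[CH2:6]C=C.[Br-:8]`. The substrate's six-membered heteroarene ring carries a butoxy group and an eight-membered ring holding two nitrogens. N2 has a hydrogen-bearing carbon on each side, and those two carbons are the direct neighbours of the carbons that carry these groups. In the allyl bromide, C6 is a methylene with Br8 on one side and the carbon-carbon double bond on the other. Between the two sides of the equation, N2-C6 forms and C6-Br8 breaks; the product has the allyl group on a positively charged N2, beside a bromide ion. What happens here is a halide displacement at carbon by a pyridine-type nitrogen.

How high is the barrier of this one saddle point? And what becomes of that number with another kind of energy, or another zero?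

For the answers, gas-phase electronic energy is meant, counted from the separate molecules, unless said otherwise. OrbMol v2 (a neural network potential) gave both energies and geometries. The step has a barrier of 22.3 kcal/mol in electronic energy above the isolated molecules. The path began from a single starting conformer.

Now the kind of energy changes. The free energy here treats low modes this way: the entropy of each vibration lies between that of a harmonic oscillator and that of a free rotor, the softer the vibration the closer to the rotor, while zero-point energy and enthalpy stay harmonic. Free energy (Grimme's treatment of low modes, 1 atm and 298 K) in place of electronic energy lifts the barrier from the separate molecules by 13.6 kcal/mol. The same step then has a barrier of 35.9 kcal/mol in free energy above the isolated molecules.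

From where is the barrier counted? Two molecules react here, so there are two candidates for the zero: the molecules apart, or the two held in contact. The saddle point has a barrier of 26.9 kcal/mol in electronic energy above the two partners' complex. Set beside the first figure, the electronic barrier is 4.6 kcal/mol higher from the complex of both partners than from the separated molecules. In free energy, the same saddle point has a barrier of 28.2 kcal/mol in free energy above the partners' complex. The potential was fitted to ωB97M-V/def2-TZVPD.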